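Question: for the step `C[CH:9]([N:8]=[O:5])[C:3](=O)O>>C/[CH:9]=[N+:8](\[O-:5])[C:3](=O)O`, say what somebody who sees only the structures would estimate for the barrier, for the two critical distances and for the position of the transition state, and set each estimate against the calculation.

The forecaster pictured the step as a shift of the carboxyl group from a carbon to the neighbouring nitrogen. The drawn structures say what must happen. In the reactant `C[CH:9]([N:8]=[O:5])[C:3](=O)O` the carboxyl carbon C3 is bonded to C9, and C9 also carries a methyl group and the nitroso nitrogen N8, which is doubly bonded to O5. In the product `C/[CH:9]=[N+:8](\[O-:5])[C:3](=O)O` the carboxyl carbon sits on N8. So C9-C3 breaks and C3-N8 forms. The bond C9-N8 rises to a double bond, and N8-O5 drops to a single bond, with a formal positive charge on N8 and a formal negative charge on O5.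

The forecaster reasoned that the lone pair on the nitrogen would become the new bond to the migrating carbon. It pictured a bridged arrangement of three atoms, in which the carboxyl carbon would be bound in part to both of its partners. The forecaster argued that the migrating carbon, being electrophilic, could take up the lone pair while its old bond stretches, and that this should make the shift cheaper than that of a plain alkyl group. The forecaster thought that the carbonyl group could let the migrating carbon accept charge in the bridge, and that the methyl group and the growing double bond should steady the positive charge expected at the carbon that is left. Against this, the forecaster judged that breaking a carbon-carbon single bond through such a tight arrangement would be costly. It reasoned that the barrier should stay below the price of a plain homolysis, but that it should lie above that of an ordinary pericyclic step. For the geometry the forecaster expected an almost symmetrical bridge, with the forming bond expected to be the shorter of the two partial bonds. The forecaster concluded that making and breaking would be about equally advanced and that the energy change of the whole step should be small, so that the transition state should be central.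

Now the calculation, geometry to begin with. As to the course, the path runs in one stage, and the saddle point has a single imaginary frequency of 548i cm-1. Three of the labelled atoms, C3, N8 and C9, form the ring at the transition state, while O5 stands outside it. The breaking bond starts with C9-C3 at 1.55 Å at the reactant end of the path, and the optimised saddle point has C9-C3 at 1.98 Å at the transition state. The forecast of 1.95 Å for C9-C3 is 0.03 Å shorter than the calculated value and counts as a hit. The forming bond is found with C3-N8 at 1.80 Å. The forecast of 1.80 Å for C3-N8 is exactly the calculated value and counts as a hit. This bond ends with C3-N8 at 1.51 Å at the product end of the path.

The next question is how high the saddle point lies. For all energies, the level is ωB97M-V/def2-TZVP//B3LYP-D3(BJ)/def2-SVP in the gas phase and the energies are given in electronic energy, unless something else is named; a barrier is counted from the minimum at the reactant end of the path. Across the three methods, the barrier in electronic energy above the minimum at the reactant end of the path in the gas phase, always with the saddle point and the minima on both sides as optimised at B3LYP-D3(BJ)/def2-SVP, comes to 40.9 kcal/mol at B3LYP-D3(BJ)/def2-SVP, 42.3 kcal/mol at M06-2X/def2-TZVP and 43.5 kcal/mol at ωB97M-V/def2-TZVP. The blind forecast of 38.0 kcal/mol for the barrier in electronic energy above the minimum at the reactant end of the path at ωB97M-V/def2-TZVP//B3LYP-D3(BJ)/def2-SVP in the gas phase lies 5.5 kcal/mol under the calculated value. The step as a whole has a 6.0 kcal/mol reaction energy in electronic energy between the minima at the two ends of the path at ωB97M-V/def2-TZVP//B3LYP-D3(BJ)/def2-SVP in the gas phase.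

What remains is where on the way from reactant to product the saddle point stands. In what comes now, by bond order is meant the Wiberg bond order in the IAO basis, by charge the IAO charge, at B3LYP-D3(BJ)/def2-SVP. The two partial bonds of the bridge show a C3-N8 bond order of 0.43 at the transition state and a C9-C3 bond order of 0.37. The two bonds that only change their order show a C9-N8 bond order of 1.24 and an N8-O5 bond order of 1.50. Counted as progress, C3-N8 has made 51% of its change in bond order, and C9-C3 has made 60% of its change in bond order. For the pair, on average the two forming and breaking bonds stand at 55% of their change in bond order. On the position, the blind forecast that the transition state would be central holds: this is a central transition state.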